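`[CH:9]#[N+:7][CH2-:1].COC(OC)[CH:6]=[C:8](C)C>>COC(OC)[C@@H:6]1[CH:9]=[N:7][CH2:1][C:8]1(C)C`

`[CH:9]#[N+:7][CH2-:1].C[C:8](C)=[CH:6]Oc1ccccc1>>C[C:8]1(C)[CH2:1][N:7]=[CH:9][C@@H:6]1Oc1ccccc1`

Read from left to right, both reactions drawn here are of one class: each is a 1,3-dipolar cycloaddition of a nitrile ylide to an alkene.

The one difference between the two structures is the group on C6: the dimethoxymethyl member carries there a carbon with one hydrogen and two methoxy groups, and the phenoxy member an oxygen that links C6 to a benzene ring. That group stands directly on C6, an atom that gains a new bond in the reaction. The rest of the alkene is common to both members: C6 also holds one hydrogen and is double-bonded to C8, and C8 bears two methyl groups. The other partner is the same small molecule in both: the terminal carbon C9, carrying one hydrogen, is triple-bonded to the positively charged nitrogen N7, and N7 is bonded to the negatively charged methylene carbon C1. Two bonds form, C9-C6 and C1-C8, and C6-C8 drops to a single bond. No drawn bond breaks. The triple bond of the ylide ends as a carbon-nitrogen double bond. Each product is a ring of five atoms, made up of C6, C9, N7, C1 and C8, with the two methyl groups on C8 and the dimethoxymethyl or phenoxy group on C6, now a stereocentre.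

The zero of both barriers is the separated molecules; a gap is called only where it is larger than 1.0 kcal/mol; the barriers are given at B3LYP-D3(BJ)/def2-SVP, in the gas phase, all of them; each structure is optimised at B3LYP-D3(BJ)/def2-SVP, and the harmonic frequencies are computed on it at the same level; a zero-point-corrected energy holds the electronic energy and the zero-point energy of the harmonic vibrations.

The dimethoxymethyl member comes to a barrier of 7.1 kcal/mol in electronic energy, the phenoxy member to one of 8.5 kcal/mol: the two lie 1.4 kcal/mol apart, and the dimethoxymethyl member has the lower barrier.

In the zero-point-corrected energy the barrier is 8.4 kcal/mol for the dimethoxymethyl member and 10.1 kcal/mol for the phenoxy member; the gap is 1.7 kcal/mol, and the lower barrier is the dimethoxymethyl member's.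

With the change of the kind of energy the dimethoxymethyl member's barrier moves by +1.3 kcal/mol and the phenoxy member's by +1.6 kcal/mol; taken as the phenoxy member's barrier less the dimethoxymethyl member's, the gap is +1.4 kcal/mol in electronic energy and +1.7 kcal/mol in the zero-point-corrected energy, a move of 0.3 kcal/mol.

Over 128 counted pairs, made of 130 reactions of this class, a gap moves by 0.2 kcal/mol in the median where a barrier moves by 1.3 kcal/mol (sizes alone), and by 0.4 kcal/mol or less in eight pairs of ten; the order that is called in electronic energy, in 94 pairs, stands in the zero-point-corrected energy in 93, is turned round in none and is too close to call in 1; this pair is among those counted.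

With a further pair of the class in view, what the gap is in electronic energy serves as the estimate in the zero-point-corrected energy, and eight of ten stay within 0.4 kcal/mol of that; the barriers themselves move at least twice as far: 1.3 kcal/mol in the median against 0.2 kcal/mol; the 0.4 kcal/mol comes from the spread of the gaps' moves and says nothing of the error of the harmonic treatment.

This pair's own move of the gap, 0.3 kcal/mol, lies within the 0.4 kcal/mol that covers eight cases of ten; and the order stands: the lower barrier is the dimethoxymethyl member's in electronic energy and in the zero-point-corrected energy.

How often such an estimate holds was counted on some computed cases of the class; for further cases it may hold less often.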